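One group changes and nothing else. In `OC[C:5]#[CH:7]` C5 carries a hydroxymethyl group; in `C[C:5]#[CH:7]` the same carbon carries a methyl group. The partner stays `CC(C)/[CH:3]=[S+:4]/[O-:8]` in both reactions. I write out the hydroxymethyl case: `CC(C)/[CH:3]=[S+:4]/[O-:8].OC[C:5]#[CH:7]>>CC(C)[C@@H:3]1[S:4][O:8][C:5](CO)=[CH:7]1`. The methyl case is drawn the same way, with the one group swapped.

I read the bonds off the drawing. C3-C7 forms. O8-C5 forms. The doubly bonded C3-S4 drops to a single bond. The new ring holds five atoms: C3, S4, O8, C5 and C7. Now I place the change. The varied group sits directly on C5, an atom that gains a bond. C7, the other end of the triple bond, is its neighbour and gains a bond as well.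

Three things are open for me. How high is the barrier in each member? How long is each new bond at the transition state? Does the bond on the changed atom answer to the change alone, or does the bond at the neighbour answer too?

The barrier comes first. For the energies, unless something else is named, barriers are counted from the separated molecules and given in electronic energy, in the gas phase, at ωB97M-V/def2-TZVP//B3LYP-D3(BJ)/def2-SVP. The calculation finds that going from the methyl member to the hydroxymethyl member lowers the barrier in electronic energy above the separated molecules at ωB97M-V/def2-TZVP//B3LYP-D3(BJ)/def2-SVP in the gas phase by 5.0 kcal/mol, from 20.9 kcal/mol to 15.9 kcal/mol. I set a second pair of barriers beside these: the barrier in electronic energy above the separated molecules at B3LYP-D3(BJ)/def2-SVP in the gas phase for the hydroxymethyl member, 2.6 kcal/mol, is lower than that for the methyl member, 10.7 kcal/mol.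

Now I open each transition state and keep the two side by side. By bond order is meant the Wiberg bond order in the IAO basis, by charge the IAO charge, at B3LYP-D3(BJ)/def2-SVP. I take up O8-C5 now, the bond that ends on the changed atom. How long is it in each member? O8-C5 at the transition state of the methyl member, 2.31 Å, is shorter than that bond at the transition state of the hydroxymethyl member, 2.53 Å. Then I move one atom along to C3-C7, the bond that ends on the neighbour. How long is this one? C3-C7 at the transition state of the hydroxymethyl member, 2.01 Å, is shorter than that bond at the transition state of the methyl member, 2.13 Å. Which new bond has come further in the hydroxymethyl member? C3-C7 is further along than O8-C5 at the transition state of the hydroxymethyl member. I also want the place of each saddle point on the path. The transition state is early in both members.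

Charges next. I begin at the changed atom. The charge on C5 at the transition state of the hydroxymethyl member, 0.04 e, is more negative than that at the transition state of the methyl member, 0.07 e. Its neighbour gets the same check, and the charge on C7 at the transition state of the hydroxymethyl member, -0.23 e, is more positive than that at the transition state of the methyl member, -0.26 e. Then the oxygen. The charge on O8 at the transition state of the methyl member, -0.74 e, and that at the transition state of the hydroxymethyl member, -0.76 e, are about the same.

Where does the step end? I draw the hydroxymethyl product as `CC(C)[C@H:3]1[CH:7]=[C:5](CO)[O:8][S:4]1`, with C7-C5 now a double bond. For the whole step, the reaction energy in electronic energy between the separate, relaxed molecules of the two sides at ωB97M-V/def2-TZVP//B3LYP-D3(BJ)/def2-SVP in the gas phase for the methyl member, -54.2 kcal/mol, is higher than that for the hydroxymethyl member, -55.9 kcal/mol.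

Does the C3-C7 distance at the transition state go along with the barrier in this pair?

In this pair the lower barrier in electronic energy above the separated molecules at ωB97M-V/def2-TZVP//B3LYP-D3(BJ)/def2-SVP in the gas phase goes with the shorter C3-C7 distance at the transition state.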